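`CC(C)(C)[N:7]=[N+:5]=[N-:8].FC(F)C[C:3]#[CH:4]`

As drawn, a tert-butyl group sits on N7, the substituted end of the azide, and a methylene group bearing a difluoromethyl group sits on C3, the internal carbon of the alkyne, while C4 is the terminal carbon and carries one hydrogen: `CC(C)(C)[N:7]=[N+:5]=[N-:8].FC(F)C[C:3]#[CH:4]>>CC(C)(C)[n:7]1[n:5][n:8][c:3](CC(F)F)[cH:4]1`. As drawn, from left to right, this step is a 1,3-dipolar cycloaddition of an azide to an alkyne.

The left side holds two separate molecules. One is tert-butyl azide, `CC(C)(C)[N:7]=[N+:5]=[N-:8]`, a chain of three nitrogens, N7, N5 and N8, with a formal positive charge on the middle atom N5 and a formal negative charge on the terminal atom N8. The other is a terminal alkyne, `[CH:4]#[C:3]CC(F)F`, in which C3 and C4 are joined by a triple bond. The right side holds one molecule, the triazole `CC(C)(C)[n:7]1[cH:4][c:3](CC(F)F)[n:8][n:5]1`, with a ring of five atoms and no formal charge. Two bonds are new on this side: N7-C4 joins the substituted nitrogen to the terminal carbon, and N8-C3 joins the terminal nitrogen to the internal carbon. The triple bond of the alkyne is gone, and C4-C3 stands in the product as a ring bond. The two double bonds drawn in the azide are gone as well, and N7-N5 and N5-N8 are ring bonds of the triazole. In the product, the chain on C3 and the tert-butyl group on N7 stand on ring atoms separated by C4.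

The geometries, the harmonic frequencies and the energies all come from one level, B3LYP-D3(BJ)/def2-SVP in the gas phase; throughout this class two molecules become one; both reaction energies are differences between the separate, relaxed molecules of the two sides, product side less reactant side. For this step the calculation gives a reaction energy of -76.4 kcal/mol in electronic energy and of -71.2 kcal/mol with zero-point energy: its correction is +5.2 kcal/mol. Zero-point energy is what vibrations hold even at absolute zero; two molecules end as one, so free motion has turned into further vibrations, and the product side holds more zero-point energy. For the 22,029 computed steps of whatever class in which two molecules become one, the largest with 28 non-hydrogen atoms, the correction has a median of +4.5 kcal/mol, and four in five lie between +3.4 kcal/mol and +5.6 kcal/mol; for a step whose class is not counted, that gives: electronic reaction energy plus 4.5 kcal/mol, margin 1.1 kcal/mol. That count is mostly of cycloadditions, though, and a whole class of any kind can lie outside its margin. In this one class 427 steps are counted: median correction +4.9 kcal/mol, four fifths of them between +4.3 kcal/mol and +5.3 kcal/mol; this step lies inside that range. Knowing the class sharpens the estimate: add 4.9 kcal/mol to the electronic reaction energy of a further step to reach the one with zero-point energy, margin 0.6 kcal/mol, that range's farthest reach from its median; neither margin says how accurate a reaction energy is at this level: each measures the spread of the correction. This step by the coarser rule: -71.9 kcal/mol, against -71.2 kcal/mol from the calculation, a gap of 0.7 kcal/mol, inside that rule's margin of 1.1 kcal/mol. Worked with the class's median, -76.4 kcal/mol plus 4.9 kcal/mol comes to -71.5 kcal/mol, 0.3 kcal/mol from the computed -71.2 kcal/mol, inside the class's margin of 0.6 kcal/mol; on this step the class's rule is the closer of the two.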